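`c1ccc([CH:2]=[N+:1]=[N-:9])cc1.N#CC[C:5]#[CH:4]`

Look at the ring of five atoms in which the bonds change: C2, N1, N9, C4 and C5. Here is the step as drawn: `c1ccc([CH:2]=[N+:1]=[N-:9])cc1.N#CC[C:5]#[CH:4]>>N#CC[C:5]1=[CH:4][N:9]=[N:1][C@H:2]1c1ccccc1`. The step drawn here, read from left to right, is a 1,3-dipolar cycloaddition of a diazo compound to an alkyne.

Read the left side with me. C2 carries the phenyl ring and a hydrogen, and it is bonded to N1, which is bonded to the terminal N9. In the partner, C5 and C4 are the two alkyne carbons, and C5 carries the cyanomethyl group. What must happen to these atoms? The new bonds are C2-C5 and N9-C4, and they close the ring. C5-C4 drops to a double bond, and C2-N1 drops to a single bond.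

So how high is the barrier of this step? And when you quote it, which number do you mean? Fix the terms before you answer: the level is ωB97M-V/def2-TZVP//B3LYP-D3(BJ)/def2-SVP in the gas phase, the energies are given in electronic energy and a barrier is counted from the separated molecules, unless something else is named. On those terms the calculation places the saddle point at a 12.5 kcal/mol barrier at ωB97M-V/def2-TZVP//B3LYP-D3(BJ)/def2-SVP in the gas phase, in electronic energy, above the separated molecules.

Now walk through the kinds of energy. Zero-point energy is the vibrational energy that a molecule keeps even in its lowest vibrational state. With that term in place you reach a 13.7 kcal/mol barrier at ωB97M-V/def2-TZVP//B3LYP-D3(BJ)/def2-SVP in the gas phase, in electronic energy with zero-point energy, above the separated molecules. Next on the ladder comes a 13.2 kcal/mol barrier at ωB97M-V/def2-TZVP//B3LYP-D3(BJ)/def2-SVP in the gas phase, in enthalpy, above the separated molecules. The free energy opens with a 26.4 kcal/mol barrier at ωB97M-V/def2-TZVP//B3LYP-D3(BJ)/def2-SVP in the gas phase, in free energy (harmonic, 1 atm), above the separated molecules. Change the handling of the low modes and you have a 27.2 kcal/mol barrier at ωB97M-V/def2-TZVP//B3LYP-D3(BJ)/def2-SVP in the gas phase, in free energy (low modes after Grimme, 1 atm), above the separated molecules. And the standard state? It brings you to a 24.5 kcal/mol barrier at ωB97M-V/def2-TZVP//B3LYP-D3(BJ)/def2-SVP in the gas phase, in free energy (harmonic, 1 M), above the separated molecules, and with the low modes handled as before to a 25.3 kcal/mol barrier at ωB97M-V/def2-TZVP//B3LYP-D3(BJ)/def2-SVP in the gas phase, in free energy (low modes after Grimme, 1 M), above the separated molecules.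

What if you keep the geometries and change the method? With the saddle point and the minima on both sides kept as optimised at B3LYP-D3(BJ)/def2-SVP, the barrier in electronic energy above the separated molecules in the gas phase comes to 9.0 kcal/mol at B3LYP-D3(BJ)/def2-SVP, 7.0 kcal/mol at B3LYP-D3(BJ)/6-31G(d), 8.3 kcal/mol at PBE0-D3(BJ)/def2-SVP, 12.6 kcal/mol at ωB97X-D/6-311+G(d,p) and 12.5 kcal/mol at ωB97M-V/def2-TZVP.

What happens once a continuum surrounds the molecules? In the first case, the barrier, counted from the separated molecules, rises by 1.9 kcal/mol on the way from the gas phase into the SMD (solvation model based on density) continuum model of toluene, at B3LYP-D3(BJ)/def2-SVP, in electronic energy. In the second, the barrier, counted from the separated molecules, rises by 3.4 kcal/mol on the way from the gas phase into the SMD (solvation model based on density) continuum model of acetonitrile, at B3LYP-D3(BJ)/def2-SVP, in electronic energy.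

Where does the step lead? The path shows a reaction energy of -42.5 kcal/mol at B3LYP-D3(BJ)/def2-SVP in the gas phase, in electronic energy, between the minima at the two ends of the path. The step ends with a reaction energy of -47.5 kcal/mol at ωB97M-V/def2-TZVP//B3LYP-D3(BJ)/def2-SVP in the gas phase, in electronic energy, between the minima at the two ends of the path.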